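Two bonds have to be made in `CC[C:7]#[N+:2][CH2-:9].[CH2:4]=[O:8]>>CC[C:7]1=[N:2][CH2:9][O:8][CH2:4]1`: C7-C4 and C9-O8. The step drawn here, read from left to right, is a 1,3-dipolar cycloaddition of a nitrile ylide to a carbonyl group. The left side holds two molecules. One is the nitrile ylide, in which the ethyl group stands on C7 and the formal charges, as drawn, are positive on N2 and negative on the methylene end C9. The other is formaldehyde, with C4 as its methylene carbon and O8 as its oxygen. The right side holds one molecule, a neutral five-membered ring of C7, N2, C9, O8 and C4. The new bond C7-C4 joins the ethyl-bearing carbon of the ylide to the carbon of formaldehyde, and the new bond C9-O8 joins the negative end of the ylide to the oxygen. The product side carries neither formal charge. C4-O8 drops to a single bond. The carbon-nitrogen triple bond of the ylide stands in the ring as a double bond between C7 and N2. Each reaction energy is the difference between the separate, relaxed molecules of the two sides: what the product side has, less what the reactant side has; energies, geometries and harmonic frequencies alike come from B3LYP-D3(BJ)/def2-SVP, gas phase; in this class two molecules become one; free energies are for ideal gases at 298.15 K, each species at 1 atm. This step's reaction energy is -61.6 kcal/mol in electronic energy and -43.2 kcal/mol in free energy: a correction of +18.4 kcal/mol. By itself the entropy term is +13.6 kcal/mol: of two molecules' translation and rotation only one molecule's is left in the product; the rest of the correction, +4.8 kcal/mol, is zero-point energy and thermal enthalpy. For the 22,021 computed steps of whatever class in which two molecules become one, the largest with 28 non-hydrogen atoms, around a median of +18.1 kcal/mol, four in five of the corrections lie from +16.1 kcal/mol to +19.7 kcal/mol; for a step whose class is not counted, that gives: electronic reaction energy plus 18.1 kcal/mol, margin 2.0 kcal/mol. The margin is too narrow for some kinds of joining, though, whose correction is only about 15 kcal/mol. The 51 steps counted for this class have their median correction at +19.9 kcal/mol, and four in five of the corrections lie between +18.4 kcal/mol and +20.6 kcal/mol; this step's own correction lies at the lower end of that range. The finer rule puts the reaction energy in free energy of a further step of the class at its electronic reaction energy plus 19.9 kcal/mol, margin 1.5 kcal/mol, as far as that range reaches from the median; such a margin covers the correction alone and says nothing of how accurate either reaction energy is. The coarser rule, worked on this step, gives -43.5 kcal/mol where the calculation has -43.2 kcal/mol: 0.3 kcal/mol apart, inside the coarser rule's margin of 2.0 kcal/mol. The class's rule on this step: -61.6 kcal/mol plus 19.9 kcal/mol gives -41.7 kcal/mol, 1.5 kcal/mol from the computed -43.2 kcal/mol, inside the class's margin of 1.5 kcal/mol; the nearer estimate is the coarser one.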